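The groups on the reacting atoms can be read off `[CH:9]#[N+:4][CH2-:3].Brc1ccc([C:6]#[CH:1])cc1>>Brc1ccc([C:6]2=[CH:1][CH:9]=[N:4][CH2:3]2)cc1`: a para-bromophenyl group stands on C6, one hydrogen on C1, one hydrogen on C9 and two hydrogens on C3.

The step drawn here, read from left to right, is a 1,3-dipolar cycloaddition of a nitrile ylide to an alkyne.

What is each molecule? The nitrile ylide `[CH:9]#[N+:4][CH2-:3]` is a chain of three heavy atoms: C9 is triply bonded to N4, which carries a formal positive charge, and C3 carries a formal negative charge. Its partner `[CH:1]#[C:6]c1ccc(Br)cc1` is a terminal alkyne, with C6 triply bonded to C1. The product `Brc1ccc(C2=CC=NC2)cc1` is a single neutral molecule. It contains a five-membered ring with one nitrogen atom.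

Which bonds are new, and which are gone? Two bonds are new on the product side. C9-C1 links the ylide carbon that bears one hydrogen to the terminal alkyne carbon, and C3-C6 links the methylene end of the ylide to the alkyne carbon that bears the bromophenyl group. No bond is gone.

What becomes of the two triple bonds? C1-C6 is drawn double in the product, and the carbon-nitrogen triple bond of the ylide is drawn double as well.

The two levels differ in how the energy is computed, not in the structures: the geometries are those of B3LYP-D3(BJ)/def2-SVP; by reaction energy is meant the difference between the separate, relaxed molecules of the two sides; the comparison is of electronic energies in the gas phase. At B3LYP/def2-SVP this step's reaction energy is -87.6 kcal/mol; at B3LYP-D3(BJ)/def2-SVP it is -93.6 kcal/mol; that is a shift of -6.0 kcal/mol. Over 296 counted steps of this class, shifts run from -9.4 kcal/mol to -5.8 kcal/mol in eight cases of ten, with a median of -7.3 kcal/mol; among those counted, this step lies inside that span. With a further step of this class in hand, take 7.3 kcal/mol off its reaction energy at B3LYP/def2-SVP to estimate the one at B3LYP-D3(BJ)/def2-SVP, usually to within 2.1 kcal/mol, that span's farthest reach from its median; such a margin covers the move from one level to the other and says nothing of the error left at the second. Applied to this step, the rule turns -87.6 kcal/mol into -94.9 kcal/mol (less 7.3 kcal/mol); the value computed at B3LYP-D3(BJ)/def2-SVP is -93.6 kcal/mol, a gap of 1.3 kcal/mol, inside the margin.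

How often such an estimate holds was counted on some computed cases of the class; for further cases it may hold less often.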